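I read the drawing first: `C[C:3](=[O:1])[CH:7](C)[CH3:9].C[C-:5]=[NH2+:10]>>[H]/[N:10]=[C:5](\C)[CH:7](C)[C:3](C)([OH:1])[CH3:9]`. Partner A is `C[C-:5]=[NH2+:10]`, which bears C5, H10 and N10, and partner B is `C[C:3](=[O:1])[CH:7](C)[CH3:9]`, which bears O1, C3, C7 and C9. C3 is the carbonyl carbon, with O1 double-bonded to it and a methyl group on it. Next to it stands C7, a methine carbon that carries two methyl groups; one of them is C9. On partner A, C5 carries a methyl group and the formal negative charge. It is double-bonded to N10, which carries the formal positive charge and H10.

Now I count. Three bonds form: C7-C5, C3-C9 and O1-H10. Two break: C7-C9 and N10-H10. C3-O1 drops to a single bond. So C9 moves from C7 to C3, C5 takes its place on C7, and H10 passes from N10 to O1.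

What would one expect from the structures alone? The forecaster reasoned that C7 would have no low-lying acceptor orbital of its own. It reasoned that C7 would become open to attack only once C7-C9 was stretched. The forecaster judged that the methyl shift would have to lead. A methyl shift onto a carbonyl carbon was thought to be costly. The forecaster expected a barrier above anything a simple addition or proton transfer would cost. The forecaster expected C7-C9 to be stretched at the transition state, with its bond order down toward zero. The proton transfer should be less advanced, with O1-H10 still long. The forecaster concluded that C7-C9 would be further along than O1-H10.

I turn to the saddle point. The optimised structure has 2.28 Å for C7-C5 and 2.06 Å for C3-C9 and 1.73 Å for O1-H10 and 2.21 Å for C7-C9 and 1.05 Å for N10-H10 at the transition state. On O1-H10, the forecast of 1.35 Å for O1-H10 is 0.38 Å shorter than the calculated value. The forecast of 2.15 Å for C7-C9 is 0.06 Å shorter than the calculated value and counts as a hit.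

Next I ask how far each bond has come. Bond orders are Wiberg bond orders in the IAO basis and charges are IAO charges, at B3LYP-D3(BJ)/def2-SVP. C7-C9 stands at 66% of its change in bond order at the transition state, while O1-H10 stands at 8% of its change in bond order. The blind forecast that C7-C9 would be further along than O1-H10 at the transition state holds: C7-C9 is further along than O1-H10 at the transition state. I check the two new carbon-carbon bonds: C7-C5 stands at 34% of its change in bond order at the transition state, and C3-C9 stands at 37% of its change in bond order.

Where does H10 stand? I find an N10-H10 bond order of 0.77 and an O1-H10 bond order of 0.11. Along the path O1-H10 and N10-H10 change together. Along the path C7-C9 changes before O1-H10, and along the path C7-C9 changes before N10-H10. On average the several forming and breaking bonds stand at 31% of their change in bond order at the transition state. I commit to that: this is an early transition state, and the path has a single stage.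

What happens to the charges? At the carbon of partner A, I compare C5 with a charge of -0.14 e at the reactant end of the path and C5 with a charge of -0.01 e at the transition state. At the oxygen of partner B, I compare O1 with a charge of -0.46 e at the reactant end of the path and O1 with a charge of -0.61 e at the transition state.

Only now do I need energies. Energies are given in electronic energy at M06-2X/def2-TZVP//B3LYP-D3(BJ)/def2-SVP in the gas phase, unless something else is named, and a barrier is counted from the complex of the two partners. What does it cost to bend each partner into shape? The electronic distortion energy of partner A at B3LYP-D3(BJ)/def2-SVP in the gas phase, 2.2 kcal/mol, is smaller than that of partner B, 70.7 kcal/mol. Between the distorted partners the calculation finds an electronic interaction energy of -25.0 kcal/mol between the two distorted partners at the transition state at B3LYP-D3(BJ)/def2-SVP in the gas phase.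

How high is the step? The calculation gives a 63.4 kcal/mol barrier in electronic energy above the complex of the two partners at M06-2X/def2-TZVP//B3LYP-D3(BJ)/def2-SVP in the gas phase. The blind forecast of 57.0 kcal/mol for the barrier in electronic energy above the complex of the two partners at M06-2X/def2-TZVP//B3LYP-D3(BJ)/def2-SVP in the gas phase lies 6.4 kcal/mol under the calculated value. Where does it end? The step ends with a -41.3 kcal/mol reaction energy in electronic energy between the minima at the two ends of the path at M06-2X/def2-TZVP//B3LYP-D3(BJ)/def2-SVP in the gas phase.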